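`[CH2:1]=[S+:4][O-:2].CC(=O)c1ccc([C:7]#[CH:5])cc1`

Two new bonds have to be made, C1-C5 and O2-C7, and we write the whole step on the board as `[CH2:1]=[S+:4][O-:2].CC(=O)c1ccc([C:7]#[CH:5])cc1>>CC(=O)c1ccc([C:7]2=[CH:5][CH2:1][S:4][O:2]2)cc1`. The step drawn here, read from left to right, is a 1,3-dipolar cycloaddition of a sulfine (a thiocarbonyl oxide) to an alkyne.

Let us take the partners in turn. One partner is `[CH2:1]=[S+:4][O-:2]`, a three-atom chain: C1, a methylene end, is doubly bonded to S4, S4 carries the formal positive charge, and O2, singly bonded to S4, carries the formal negative charge. The other partner is `CC(=O)c1ccc([C:7]#[CH:5])cc1`, a benzene ring with an acetyl group and an ethynyl group on opposite positions. C7 is the alkyne carbon attached to the ring, and C5 is the terminal alkyne carbon, which bears the one hydrogen.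

Now the other side of the arrow. The drawing `CC(=O)c1ccc([C:7]2=[CH:5][CH2:1][S:4][O:2]2)cc1` carries a five-membered ring, and the formal charges are gone. Walking round that ring we pass C7, C5, C1, S4 and O2, and then we are back at C7. So each end of the three-atom chain meets one alkyne carbon: C1 meets C5, and O2 meets C7. As drawn, C1-S4 drops to a single bond and C5-C7 drops to a double bond. S4 and O2 stay joined in the drawing, and the acetyl group takes no part in the drawn change.

Three things are open on this board, and we will ask about each as we reach it: the position of the transition state, the height of the climb, and how the two new bonds share the path.

We agree on terms. Unless something else is named, an energy here is an electronic energy at B3LYP-D3(BJ)/def2-SVP in the gas phase, and a barrier is counted from the complex of the two partners. Likewise, bond orders are Wiberg bond orders in the IAO basis and charges are IAO charges.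

In the calculation, our eye goes to C1-C5 and O2-C7: at 1% of the stretch of the path in which the bonds change the electronic energy at B3LYP-D3(BJ)/def2-SVP in the gas phase is 8.6 kcal/mol above the complex of the two partners, with C1-C5 at 2.54 Å (bond order 0.07), O2-C7 at 2.80 Å (0.04).

Where does the transition state lie? The transition state lies at 24% of the stretch of the path in which the bonds change, and judged by how far the bond changes have come, the transition state is early.

How high is it? The calculation gives a 15.7 kcal/mol barrier in electronic energy above the complex of the two partners at B3LYP-D3(BJ)/def2-SVP in the gas phase. Right beside it stands a 23.7 kcal/mol barrier in electronic energy above the complex of the two partners at ωB97M-V/def2-TZVP//B3LYP-D3(BJ)/def2-SVP in the gas phase.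

Do C1-C5 and O2-C7 change together or one after the other? Along the path the bonds change in one stage, and along the path C1-C5 changes before O2-C7. C1-C5 is half changed at 28% of the stretch of the path in which the bonds change, and O2-C7 is half changed at 69% of that stretch.

Now the path takes us to O2-C7 and C1-C5 once more: at 99% of the stretch of the path in which the bonds change the electronic energy at B3LYP-D3(BJ)/def2-SVP in the gas phase is 42.9 kcal/mol below the complex of the two partners, with C1-C5 at 1.52 Å (bond order 1.01), O2-C7 at 1.47 Å (0.96). The point at 99% of that stretch is not the path's end: its energy stands 17.5 kcal/mol above the minimum at the product end of the path. For the whole step we have a reaction energy of -60.4 kcal/mol in electronic energy between the minima at the two ends of the path at B3LYP-D3(BJ)/def2-SVP in the gas phase. Oxidised sulfur needs a larger basis than def2-SVP. With the geometries unchanged, a better level, ωB97M-V/def2-TZVP, gives this step a reaction energy of -50.0 kcal/mol.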